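A: Start from the drawing, `[H]/[N:3]=[CH:8]/[O:4][CH2:2][C:7](N)=[O:1]`. C7 is an amide carbon: it carries an amino group, the carbonyl oxygen O1 and the methylene carbon C2. C2 is bonded to O4, O4 to the formimidate carbon C8, and C8 is doubly bonded to N3, which bears a hydrogen.

B: And the product?

A: It is `N[C@@:7]1([NH:3][CH:8]=[O:4])[O:1][CH2:2]1`. C7, O1 and C2 make a ring of three atoms, and C7 now holds both the amino group and a formamido group attached through N3.

B: So which bonds must change?

A: C7-N3 forms. O1-C2 forms. C2-O4 breaks. In the drawing C7-O1 drops to a single bond, O4-C8 rises to a double bond, and C8-N3 drops to a single bond. The reacting atoms make a ring of six atoms at the transition state.

B: What would one expect from the structures alone?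

A: A forecaster reasoned that the amide would give up its carbonyl and its conjugation. It reasoned that a three-membered ring would be costly to build and that the formamide would repay too little. The forecaster expected the product to lie above the reactant, and it therefore expected a product-like, late transition state with a high barrier.

B: And the sequence?

A: The forecaster thought that nitrogen adding to the carbonyl carbon would be the easiest motion and would create an alkoxide-like oxygen. It expected the displacement at the methylene carbon to come afterwards, with the leaving oxygen loosening before the new ring bond closed. The forecaster pictured two distinguishable stages over one transition state.

B: Then conventions before we walk the path.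

A: For the energies, what follows is electronic energy at B3LYP-D3(BJ)/def2-SVP in the gas phase wherever nothing else is named, with each barrier counted from the minimum at the reactant end of the path. For the bonding measures, the bond orders are of Wiberg's kind, in the IAO basis and the charges are IAO charges.

B: Where do the three bonds stand around the middle of the stretch?

A: The calculation gives this much: at 51% of the stretch of the path in which the bonds change the electronic energy at B3LYP-D3(BJ)/def2-SVP in the gas phase is 57.4 kcal/mol above the minimum at the reactant end of the path, with C7-N3 at 1.61 Å (bond order 0.66), O1-C2 at 2.14 Å (0.25), C2-O4 at 1.85 Å (0.55).

B: Where does the top lie?

A: By the calculation, the transition state lies at 61% of the stretch of the path in which the bonds change. On its position, the blind forecast that the transition state would be late does not hold: judged by how far the bond changes have come, the transition state is central.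

B: How high is it?

A: The calculation gives a 59.8 kcal/mol barrier in electronic energy above the minimum at the reactant end of the path at B3LYP-D3(BJ)/def2-SVP in the gas phase. On the same geometry it gives a 59.9 kcal/mol barrier in electronic energy above the minimum at the reactant end of the path at ωB97M-V/def2-TZVP//B3LYP-D3(BJ)/def2-SVP in the gas phase.

B: Against the guess?

A: On the height, the blind forecast of 50.0 kcal/mol for the barrier in electronic energy above the minimum at the reactant end of the path at B3LYP-D3(BJ)/def2-SVP in the gas phase came out 9.8 kcal/mol too low.

B: Now look past the top, at the ring oxygen and the leaving oxygen around C2.

A: There, at 74% of the stretch of the path in which the bonds change the electronic energy at B3LYP-D3(BJ)/def2-SVP in the gas phase is 55.6 kcal/mol above the minimum at the reactant end of the path, with C7-N3 at 1.49 Å (bond order 0.86), O1-C2 at 1.91 Å (0.62), C2-O4 at 2.14 Å (0.19).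

B: Do the two forming bonds change in some sequence?

A: According to the calculation, along the path C7-N3 changes before O1-C2.

B: And the breaking bond against the ring closure?

A: On that pair, the blind forecast that C2-O4 would change before O1-C2 along the path has the numbers leaning for it: the bond orders put C2-O4 ahead, though the lead is not wide enough on every measure for a firm call.

B: What of the shape of the path?

A: On that, the forecast that the path would run in two stages does not hold: the path runs in one stage.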